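Let us put the step on the board and read it slowly: `C[S@:5]([CH2:8][CH3:3])=[N:2]S(=O)(=O)C(F)F>>[CH2:3]=[CH2:8].C[S:5][NH:2]S(=O)(=O)C(F)F`.

The forecaster thought that the lone pair on N2 would reach back for H3 on C3 with no outside base.

The step drawn here, read from left to right, is a syn elimination of a sulfilimine over five centres, the nitrogen taking the beta hydrogen, giving an alkene and a sulfenamide.

We should read the atoms off the drawing before we go on. S5 carries a methyl group, the ethyl group through C8, and a double bond to N2. N2 in turn carries the sulfonyl group, which ends in a difluoromethyl group. H3 sits on C3, the methyl end of the ethyl group. On the right of the arrow, H3-N2 forms, H3-C3 breaks, C8-S5 breaks, N2-S5 drops to a single bond, and C3-C8 rises to a double bond.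

Let us follow the forecaster's line from here. It reasoned that the two electron pairs would flow in concert to make the double bond of ethylene. The forecaster argued that the sulfonyl group would pull density from N2 and leave a weaker internal base. It expected that weakness to slow the proton transfer. The forecaster assumed that H3 would leave C3 with no help from conjugation. It concluded that the barrier should stay in the usual range for a thermal step and should not fall below it.

On the geometry, the forecaster pictured C8-S5 stretched well past its normal length. It expected H3 to stand between C3 and N2, with the new bond still clearly longer than a finished one. The forecaster assumed that bond making and bond breaking would have come equally far, and it concluded that the transition state would be central.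

We leave that reasoning on the left of the board and turn to the calculation. Before we write any number, we fix the convention: unless the sentence names something else, read every energy as electronic energy at B3LYP-D3(BJ)/def2-TZVP on geometries from B3LYP-D3(BJ)/def2-SVP in the gas phase and every barrier as measured from the reactant at its lowest located minimum.

How high is the climb? The calculation gives a 30.5 kcal/mol barrier in electronic energy above the reactant at its lowest located minimum at B3LYP-D3(BJ)/def2-TZVP//B3LYP-D3(BJ)/def2-SVP in the gas phase. The blind forecast of 30.0 kcal/mol for the barrier in electronic energy above the reactant at its lowest located minimum at B3LYP-D3(BJ)/def2-TZVP//B3LYP-D3(BJ)/def2-SVP in the gas phase lies 0.5 kcal/mol under the calculated value and counts as a hit.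

Across the arrow, from left to right, we note a reaction energy of 9.1 kcal/mol in electronic energy between the separate, relaxed molecules of the two sides at B3LYP-D3(BJ)/def2-TZVP//B3LYP-D3(BJ)/def2-SVP in the gas phase.

Now the atoms themselves. How far does sulfur let go of its carbon? In the optimised structures we start from C8-S5 measuring 1.84 Å at the reactant end of the path and come to C8-S5 measuring 2.44 Å at the transition state. The forecast of 2.35 Å for C8-S5 is 0.09 Å shorter than the calculated value and counts as a hit.

What about the hydrogen in flight? On the carbon side we write H3-C3 measuring 1.10 Å at the reactant end of the path and then H3-C3 measuring 1.30 Å at the transition state. The nitrogen side of the saddle point has H3-N2 measuring 1.41 Å. The forecast of 1.35 Å for H3-N2 is 0.06 Å shorter than the calculated value and counts as a hit. For comparison, the sulfenamide carries H3-N2 measuring 1.02 Å at the product end of the path.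

Lengths alone leave us short of a measure of progress, so we need another convention: the bond orders are of Wiberg's kind, in the IAO basis and the charges are IAO charges, at B3LYP-D3(BJ)/def2-SVP.

The saddle point then shows H3-N2 with a bond order of 0.37 at the transition state, H3-C3 with a bond order of 0.51 and C8-S5 with a bond order of 0.41. Beside these we write C3-C8 with a bond order of 1.40. The bond order of C8-S5 at the transition state, 0.41, is smaller than that of H3-C3, 0.51.

Let us look at the charges on the two atoms that part company. On the sulfur we set S5 with a charge of 0.89 e at the reactant end of the path beside S5 with a charge of 0.51 e at the transition state. On the carbon it leaves we set C8 with a charge of -0.35 e at the reactant end of the path beside C8 with a charge of -0.21 e at the transition state.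

How far has each bond come? H3-N2 stands at 43% of its change in bond order, and H3-C3 stands at 46% of its change in bond order. For the remaining bond, C8-S5 stands at 54% of its change in bond order. The hydrogen's two bonds deserve a line of their own: along the path H3-C3 and H3-N2 change together, and at the transition state, H3-C3 and H3-N2 are about equally far along.

Stepping back to the whole path, the path has a single stage, with a synchronicity of 0.93 at the transition state. The three forming and breaking bonds have made 48% of their change in bond order on average at the transition state.

As for the look of the saddle point, the blind forecast that the transition state would be central holds: the transition state is central.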